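Question: for the cycloaddition `Cl/[CH:1]=[CH:4]\[CH:6]=[CH2:8].O=C1C=CC(=O)[CH:7]=[C:3]1Br>>O=C1C=CC(=O)[C@@H:7]2[CH2:8][CH:6]=[CH:4][C@H:1](Cl)[C@:3]12Br`, how does the computed barrier depend on the level at which the energy is evaluated?

Start from the drawn structures. The diene `Cl/[CH:1]=[CH:4]\[CH:6]=[CH2:8]` is a chain of four carbons, C1, C4, C6 and C8. C1 carries the chlorine, while C8 is an unsubstituted methylene end. The partner `O=C1C=CC(=O)[CH:7]=[C:3]1Br` is a six-membered ring with two carbonyl groups and two carbon-carbon double bonds. The reacting one is C7-C3. C3 bears the bromine, C7 bears a hydrogen, and each of the two is bonded to a carbonyl carbon.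

In the product `O=C1C=CC(=O)[C@@H:7]2[CH2:8][CH:6]=[CH:4][C@H:1](Cl)[C@:3]12Br` two new bonds are present. C8-C7 forms between the methylene end and the hydrogen-bearing carbon. C1-C3 forms between the two halogen-bearing carbons. In the same step C6-C4 rises to a double bond. C8-C6 drops to a single bond, C4-C1 drops to a single bond, and C7-C3 drops to a single bond. At the saddle point the reacting atoms form a ring of six atoms, and its shape is exo.

The saddle point and the minima on both sides were optimised at B3LYP-D3(BJ)/def2-SVP; every other level is a single point on those geometries. As the convention for all energies, the level is B3LYP-D3(BJ)/def2-SVP in the gas phase and the energies are given in electronic energy, unless something else is named; a barrier is counted from the separated molecules.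

What does each change of level do to the barrier, and by how much? Keeping the basis set of the geometry's own level, set against B3LYP-D3(BJ)/def2-SVP, B3LYP/def2-SVP//B3LYP-D3(BJ)/def2-SVP raises the barrier, counted from the separated molecules, by 15.0 kcal/mol, both in electronic energy in the gas phase. With the other small basis set, set against B3LYP-D3(BJ)/def2-SVP, B3LYP-D3(BJ)/6-31G(d)//B3LYP-D3(BJ)/def2-SVP moves the barrier, counted from the separated molecules, by 0.9 kcal/mol, which counts as about the same, both in electronic energy in the gas phase. For the third of the single points, set against B3LYP-D3(BJ)/def2-SVP, M06-2X/6-31G(d)//B3LYP-D3(BJ)/def2-SVP raises the barrier, counted from the separated molecules, by 4.3 kcal/mol, both in electronic energy in the gas phase. For the fourth, set against B3LYP-D3(BJ)/def2-SVP, ωB97X-D/def2-TZVP//B3LYP-D3(BJ)/def2-SVP raises the barrier, counted from the separated molecules, by 10.9 kcal/mol, both in electronic energy in the gas phase.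

How high, then, is the barrier itself at each level? In the same order of levels, the barrier in electronic energy above the separated molecules in the gas phase, always with the saddle point and the minima on both sides as optimised at B3LYP-D3(BJ)/def2-SVP, comes to 15.9 kcal/mol at B3LYP-D3(BJ)/def2-SVP, 30.8 kcal/mol at B3LYP/def2-SVP, 16.7 kcal/mol at B3LYP-D3(BJ)/6-31G(d), 20.2 kcal/mol at M06-2X/6-31G(d) and 26.8 kcal/mol at ωB97X-D/def2-TZVP.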